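Methyl azide, `C[N:2]=[N+:9]=[N-:6]`, is a chain of three nitrogens. N2 carries the methyl group, N9 stands in the middle with a formal positive charge, and N6 stands at the open end of the chain with a formal negative charge and no substituent. The other molecule, `CC(=O)OC[C:3]1=[CH:8]CCC1`, is a five-membered carbon ring with C8-C3 as its double bond. C3 carries the side chain, a methylene group linked through oxygen to an acetyl group, and C3 has no hydrogen. The ester group therefore stands one methylene group away from C3. C8 carries one hydrogen and is bonded to a ring methylene group. The two ends of the double bond thus differ: one has the side chain, the other a hydrogen.

The reaction as drawn joins the two molecules: `C[N:2]=[N+:9]=[N-:6].CC(=O)OC[C:3]1=[CH:8]CCC1>>CC(=O)OC[C@:3]12CCC[C@H:8]1[N:2](C)[N:9]=[N:6]2`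

As drawn, from left to right, this step is a 1,3-dipolar cycloaddition of an azide to an alkene.

Two bonds form, N2-C8 and N6-C3. The nitrogen with the methyl group goes to the ring carbon with the hydrogen, and the open-end nitrogen goes to the ring carbon with the side chain. C8-C3 drops to a single bond, N2-N9 drops to a single bond, and N9-N6 is drawn double on the product side. A second ring closes, and C3 and C8 are the atoms that the two rings share. The three ring methylene groups, the methyl group and the ester side chain keep their bonds as drawn.

For the energies ahead, unless something else is named, barriers are counted from the complex of the two partners and given in electronic energy, in the gas phase, at B3LYP-D3(BJ)/def2-SVP. For the bonds, bond orders are Wiberg bond orders in the IAO basis. The atoms to look at are N2 with C8 and N6 with C3. The point at 2% of the stretch of the path in which the bonds change has an electronic energy at B3LYP-D3(BJ)/def2-SVP in the gas phase of 9.1 kcal/mol above the complex of the two partners, with 2.53 Å for N2-C8 (bond order 0.06), 2.62 Å for N6-C3 (0.05).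

Where does the transition state lie? The transition state comes at 40% of the stretch of the path in which the bonds change.

How high is it? The calculation finds a 16.5 kcal/mol barrier in electronic energy above the complex of the two partners at B3LYP-D3(BJ)/def2-SVP in the gas phase. Beside it stands a 21.0 kcal/mol barrier in electronic energy above the complex of the two partners at ωB97M-V/def2-TZVP//B3LYP-D3(BJ)/def2-SVP in the gas phase.

How far have the two forming bonds come at that saddle point? Early or late is judged here by the bond orders: on average the two forming bonds have come 31% of their way at the transition state (early under 40%, late over 60%), which makes it early; the place on the way, in per cent of the stretch, is a second measure.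

Which of N6-C3 and N2-C8 has come further there? At the transition state, N6-C3 and N2-C8 are about equally far along.

And along the whole stretch, do N6-C3 and N2-C8 change together or one after the other? Along the path N6-C3 and N2-C8 change together. Bond by bond, N2-C8 has made half of its change by 55% of the stretch of the path in which the bonds change, and N6-C3 has made half of its change by 54% of that stretch. Along the path the bonds change in one stage.

Now back to the same atoms, N2 with C8 and N6 with C3, in the closing part of the stretch. The point at 100% of the stretch of the path in which the bonds change has an electronic energy at B3LYP-D3(BJ)/def2-SVP in the gas phase of 19.3 kcal/mol below the complex of the two partners, with 1.56 Å for N2-C8 (bond order 0.91), 1.58 Å for N6-C3 (0.91).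

At 100% of that stretch the path is not yet at its end: the energy there lies 8.4 kcal/mol above the minimum at the product end of the path. The step comes out with a -27.7 kcal/mol reaction energy in electronic energy between the minima at the two ends of the path at B3LYP-D3(BJ)/def2-SVP in the gas phase.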